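`[CH2:9]=[N+:6]=[N-:4].FC(F)(F)[C:1]#[N:5]`

A trifluoromethyl group sits on the nitrile carbon C1, and two hydrogens sit on the carbon end of the diazo chain, C9, in the reaction as drawn: `[CH2:9]=[N+:6]=[N-:4].FC(F)(F)[C:1]#[N:5]>>FC(F)(F)[C:1]1=[N:5][N:4]=[N:6][CH2:9]1`. As drawn, from left to right, this step is a 1,3-dipolar cycloaddition of a diazo compound to a nitrile.

The left-hand molecule is a chain of three heavy atoms: C9, N6 and N4. C9 carries its two hydrogens and a double bond to N6. N6 is drawn with a formal plus charge and a second double bond, to N4. N4 stands at the other end of the chain with a formal minus charge and has no further substituent. In the right-hand molecule, the trifluoromethyl carbon, with its three fluorine atoms, is joined by a single bond to C1, and C1 is tied to N5 by a triple bond. N5 ends that molecule and carries no hydrogen. Neither starting molecule has a ring.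

The reacting atoms are therefore the two ends of the chain and the two atoms of the triple bond. C9 forms a new bond to C1, and N4 forms a new bond to N5. The labels pair carbon with carbon and nitrogen with nitrogen. N6, in the middle of the chain, gains no new partner. C9-N6 drops to a single bond, and C1-N5 drops from a triple to a double bond. The bonds of the trifluoromethyl group and the two hydrogens on C9 stand as drawn on both sides of the arrow.

The product is a five-membered ring of C1, N5, N4, N6 and C9, with no formal charge left on N6 or N4. C1 now bears the trifluoromethyl group on the ring, and C9 is a ring methylene.

In this class two molecules meet at the saddle point; level, geometries and harmonic frequencies: B3LYP-D3(BJ)/def2-SVP; ideal gases, 298.15 K, 1 atm each; barriers count from the separated molecules. Added here are the changes in zero-point energy and thermal enthalpy and the entropy term, which is minus the temperature times the change in entropy. A correction of +12.1 kcal/mol leads from 7.3 kcal/mol in electronic energy to 19.4 kcal/mol in free energy. The entropy term alone comes to +11.2 kcal/mol: at the saddle point two molecules move as one unit, and free motion has turned into vibration. 47 reactions of the class are counted: their median correction is +13.9 kcal/mol, and four of five run from +12.7 kcal/mol to +14.6 kcal/mol; here it lies under that range. A margin of 1.2 kcal/mol around the electronic barrier plus 13.9 kcal/mol took in at least four in five of these reactions: keep it for a further reaction. This reaction's own sum, 21.2 kcal/mol, misses the computed 19.4 kcal/mol by 1.8 kcal/mol: outside the margin.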